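Groups first, on the reaction as drawn: `C/[N:9]=[CH:8]/[CH:7]=[C:2](/c1c(F)c(F)c(F)c(F)c1F)[O:4][C:3](C)=O>>C[N:9](/[CH:8]=[CH:7]\[C:2](c1c(F)c(F)c(F)c(F)c1F)=[O:4])[C:3](C)=O`. On the left, N9 carries a methyl group and is double-bonded to C8, a carbon with one hydrogen. C8 is joined to C7, also a carbon with one hydrogen, and C7 is double-bonded to C2. C2 carries the pentafluorophenyl ring and O4. That ring bears five fluorine atoms. O4 is the single-bonded oxygen of an acetate: it links C2 to C3, and C3 carries a methyl group and a carbonyl oxygen. So the left side is an imine and an enol ester on one chain, with N9 at one end, C3 at the other, and C8, C7, C2 and O4 between them. Across the double bond between C7 and C2, O4 stands on the same side as C8.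

On the right, C3 still has its methyl group and carbonyl oxygen, but it is bonded to N9. N9 now has three single bonds, to its methyl group, to C3 and to C8, which makes it an amide nitrogen. O4 has C2 as its one neighbour and is a ketone oxygen next to the pentafluorophenyl ring. C8 and C7 now share the double bond, with N9 and C2 on the same side of it.

So the acetyl group has changed places, from O4 to N9. Bond by bond: N9-C3 forms and O4-C3 breaks. Along the chain, N9-C8 drops to a single bond, C8-C7 rises to a double bond, C7-C2 drops to a single bond, and C2-O4 rises to a double bond. Reactant and product are isomers: nothing enters or leaves.

Energies are electronic, at B3LYP-D3(BJ)/def2-SVP; the barrier is counted from the minimum at the reactant end of the path; each number in a solvent rests on single points at the gas-phase geometries and is set against the gas phase; 0.5 kcal/mol or less counts as about the same. The calculation gives the acetyl shift a barrier of 8.4 kcal/mol in the gas phase. In acetonitrile the conductor-like model lowers the barrier by 2.1 kcal/mol and SMD lowers it by 2.4 kcal/mol. In toluene the conductor-like model lowers the barrier by 1.1 kcal/mol and SMD lowers it by 1.5 kcal/mol. In the conductor-like model the barrier comes out 1.0 kcal/mol lower in acetonitrile than in toluene. The charges are IAO charges. The labelled atoms are N9, the nitrogen bearing the methyl group; C8 and C7, the two chain carbons with one hydrogen each; C2, the carbon bearing the pentafluorophenyl ring; O4, the oxygen on C2; and C3, the carbonyl carbon of the acetyl group; at them N9-C3 forms, O4-C3 breaks, C8-C7 and C2-O4 each rise to a double bond, and N9-C8 and C7-C2 each drop to a single bond. At the transition state the labelled atoms bear about as much charge, signs aside, as at the reactant end of the path. Of every 100 steps computed alike whose labelled atoms bear about as much charge, signs aside, at the transition state, acetonitrile in the conductor-like model lowers the barrier in 46, leaves it about the same in 36 and raises it in 18: this step is one of the 46 with the lower barrier; in SMD acetonitrile lowers this step's barrier.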